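`C[CH:1](C)[C:4](=O)CN.[CH2:2]=[CH2:9]`

Take C1-C2, C9-C4 and C1-C4: which of these bonds have to be made and which broken in `C[CH:1](C)[C:4](=O)CN.[CH2:2]=[CH2:9]>>C[CH:1](C)[CH2:2][CH2:9][C:4](=O)CN`? The bonds that change in this step: two carbon-carbon bonds form, a carbon-carbon bond breaks and a carbon-carbon double bond becomes a single bond; the members of its class, steps that start from two molecules, drawn from a public data set and recomputed here, share this pattern. The sorting looks at the changing bonds and at which of them share an atom, at nothing beyond in the molecules; the members hold up to 10 non-hydrogen atoms.

Now look at what you are given. One partner is a ketone, `C[CH:1](C)[C:4](=O)CN`. What sits on its carbonyl carbon, C4? An oxygen through a double bond, a methylene group that carries an amino group, and C1 through a single bond. And what is C1? A carbon with one hydrogen and two methyl groups. The other partner is ethene, `[CH2:2]=[CH2:9]`, in which C2 and C9 each bear two hydrogens and share a double bond.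

So to the changes, label by label. C1-C4 breaks, the bond between the branched carbon and the carbonyl carbon. C1-C2 forms, C9-C4 forms, and C9-C2 drops to a single bond. Where do these changes meet? At the saddle point the reacting atoms C1, C2, C9 and C4 form a ring of four atoms.

What is new in the product, `C[CH:1](C)[CH2:2][CH2:9][C:4](=O)CN`? C1 and C4 are now linked through a chain of two methylene groups, C2 and C9. C1 bears C2 along with its two methyl groups, and C4 bears C9 along with its oxygen and the aminomethyl group.

The two barriers are taken from the separated molecules; one level serves throughout, B3LYP-D3(BJ)/def2-SVP, for geometries and harmonic frequencies too; free energies are for ideal gases at 1 atm each, 298.15 K; in this class two molecules meet at the saddle point. To reach a free energy of activation the electronic barrier is corrected for zero-point energy, for thermal enthalpy and, through minus the temperature times its change, for entropy. This step has an electronic barrier of 71.8 kcal/mol; in free energy it stands at 84.8 kcal/mol: a correction of +13.0 kcal/mol. Taken alone the entropy term amounts to +13.1 kcal/mol; joining two freely moving molecules into one unit at the saddle point trades translation and rotation for vibration. In the 186 steps counted for this class the median correction is +13.8 kcal/mol, four in five from +12.2 kcal/mol to +15.2 kcal/mol; this step's correction lies inside that range. For a further step of the class: its electronic barrier plus 13.8 kcal/mol, margin 1.6 kcal/mol: enough in at least four of five counted steps. Here: 85.6 kcal/mol by the sum, 84.8 kcal/mol by the calculation: 0.8 kcal/mol apart, inside the margin. On the same geometries the more reliable ωB97M-V/def2-TZVP gives this step an electronic barrier of 78.9 kcal/mol.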